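The task is to follow `[CH:8]#[N+:3][S-:9].C[C:5](C)=[CH:4]c1ccccc1F>>C[C:5]1(C)[S:9][N:3]=[CH:8][C@H:4]1c1ccccc1F` along its path from the reactant end to the product end, and to say where the transition state lies and how high the barrier stands.

The answer starts at the reactant end, with two molecules. One is `[CH:8]#[N+:3][S-:9]`, a chain of three heavy atoms: C8 carries one hydrogen and is joined by a triple bond to N3, which bears the positive charge, and N3 is joined by a single bond to S9, which bears the negative charge. The other is `C[C:5](C)=[CH:4]c1ccccc1F`, an alkene. Its C5 carries two methyl groups; its C4 carries one hydrogen and a benzene ring with a fluorine on the ring carbon next to the point of attachment. C4 and C5 are joined by a double bond.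

Comparing the two sides of the drawing, two new bonds form: C8-C4 and S9-C5. C4-C5 drops to a single bond, and C8-N3 is drawn as a double bond on the right. S9 and N3 stay joined on both sides. The fluorine-bearing ring stands on C4 on both sides, and both methyl groups stand on C5. The drawn product holds a five-membered ring of three carbons, one nitrogen and one sulfur.

As drawn, from left to right, this step is a 1,3-dipolar cycloaddition of a nitrile sulfide to an alkene.

Barriers are counted from the complex of the two partners; unless something else is named they are given in electronic energy, in the gas phase, at B3LYP-D3(BJ)/def2-SVP. The bond orders are of Wiberg's kind, in the IAO basis.

The atoms to look at are C8 and C4 on one side and S9 and C5 on the other. At 2% of the stretch of the path in which the bonds change the electronic energy at B3LYP-D3(BJ)/def2-SVP in the gas phase is 8.2 kcal/mol above the complex of the two partners, with C8-C4 at 2.57 Å (bond order 0.06), S9-C5 at 3.05 Å (0.06).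

Where does the transition state lie? The transition state lies at 27% of the stretch of the path in which the bonds change.

How high is the barrier at that point? The optimised saddle point has a barrier of 12.8 kcal/mol in electronic energy above the complex of the two partners at B3LYP-D3(BJ)/def2-SVP in the gas phase. Beside it stands a barrier of 16.2 kcal/mol in electronic energy above the complex of the two partners at ωB97M-V/def2-TZVP//B3LYP-D3(BJ)/def2-SVP in the gas phase.

How far have C8-C4 and S9-C5 come by then? The two forming bonds have made 26% of their change in bond order at the transition state, on average: by that measure (under 40% early, over 60% late) it is early; where it lies on the way, in per cent of the stretch, is another measure. The path runs in one stage.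

The next place to look is again at C8-C4 and S9-C5. At 76% of the stretch of the path in which the bonds change the electronic energy at B3LYP-D3(BJ)/def2-SVP in the gas phase is 14.5 kcal/mol below the complex of the two partners, with C8-C4 at 1.56 Å (bond order 0.93), S9-C5 at 2.41 Å (0.72). At 76% of that stretch the path is not yet at its end: the energy there lies 22.8 kcal/mol above the minimum at the product end of the path. The calculation gives a reaction energy of -37.3 kcal/mol in electronic energy between the minima at the two ends of the path at B3LYP-D3(BJ)/def2-SVP in the gas phase. This step's reaction energy is better taken from ωB97M-V/def2-TZVP, which on the same geometries gives -46.1 kcal/mol.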